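`C/[N+:4]([O-:8])=[CH:3]/C1CC1.C/[CH:6]=[CH:7]/C=O`

The question is what the group on C3 does to the barrier and the transition state of the cycloaddition `C/[N+:4]([O-:8])=[CH:3]/C1CC1.C/[CH:6]=[CH:7]/C=O>>C[N:4]1[O:8][C@H:6](C)[C@@H:7](C=O)[C@@H:3]1C1CC1` when cyclopropyl is exchanged for 3-chlorophenyl, as in `C/[N+:4]([O-:8])=[CH:3]/c1cccc(Cl)c1.C/[CH:6]=[CH:7]/C=O>>C[N:4]1[O:8][C@H:6](C)[C@@H:7](C=O)[C@@H:3]1c1cccc(Cl)c1`.

As drawn, the nitrone `C/[N+:4]([O-:8])=[CH:3]/C1CC1` carries a cyclopropyl group on C3, a methyl group on N4, and O8 on N4. N4 bears the formal positive charge and O8 the formal negative charge. Its counterpart `C/[N+:4]([O-:8])=[CH:3]/c1cccc(Cl)c1` differs only in having a 3-chlorophenyl group on C3. The partner `C/[CH:6]=[CH:7]/C=O` has a methyl group on C6 and a formyl group on C7. The new bonds C3-C7 and O8-C6 close a ring of five atoms, with the formyl group outside it. C3-N4 drops to a single bond, and C7-C6 drops to a single bond. The varied group stands directly on an atom that forms a new bond.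

The forecaster argued that the aldehyde would be the electron-poor partner, so the dipole should donate. It reasoned that the 3-chlorophenyl group would be conjugated with the nitrone in the reactant and would sacrifice part of that stabilization as the ring forms. The forecaster reasoned that the meta chlorine would make that dipole less willing to give. The cyclopropyl group was thought to be a compact donor, and it should leave the dipole less stabilized, with less to lose at the transition state. The forecaster concluded that the cyclopropyl member would have the lower barrier, and it guessed a size for the gap.

For the energies, the level is ωB97M-V/def2-TZVP//B3LYP-D3(BJ)/def2-SVP in the gas phase, the energies are given in electronic energy and a barrier is counted from the separated molecules, unless something else is named. The blind forecast that the cyclopropyl member would have the lower barrier holds: the barrier in electronic energy above the separated molecules at ωB97M-V/def2-TZVP//B3LYP-D3(BJ)/def2-SVP in the gas phase for the 3-chlorophenyl member, 8.2 kcal/mol, is higher than that for the cyclopropyl member, 6.4 kcal/mol. As to the size of the difference, the blind forecast of 2.0 kcal/mol for the gap by which the cyclopropyl member would lie below the other, both barriers taken in electronic energy above the separated molecules at ωB97M-V/def2-TZVP//B3LYP-D3(BJ)/def2-SVP in the gas phase, came out 0.2 kcal/mol too large, which counts as a hit. Member against member, the barrier in electronic energy above the separated molecules at ωB97M-V/def2-TZVP//B3LYP-D3(BJ)/def2-SVP in the gas phase of the 3-chlorophenyl member lies 1.8 kcal/mol above that of the cyclopropyl member.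

Now the transition state of each member. Charges are IAO charges and bond orders are Wiberg bond orders in the IAO basis, at B3LYP-D3(BJ)/def2-SVP. The bond to ask about at the varied carbon is C3-C7, and the other new bond, O8-C6, stands at the other end of the dipole. The charges to compare are those on the four atoms that form new bonds: C3, O8, C7 and C6. Set side by side, the two members are about the same in the C3-C7 distance, the O8-C6 distance, the charge on C3, the charge on O8, the charge on C7 and the charge on C6, all at the transition state.

Each member's two new bonds can then be compared with each other. At the transition state of the cyclopropyl member, O8-C6 is further along than C3-C7, and at the transition state of the 3-chlorophenyl member, C3-C7 is less advanced than O8-C6. Along the path, the transition state is central in both members.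

The step ends at the ring `C[C@H]1ON(C)[C@@H](C2CC2)[C@@H]1C=O` in one member and `C[C@H]1ON(C)[C@@H](c2cccc(Cl)c2)[C@@H]1C=O` in the other, and the reaction energy in electronic energy between the separate, relaxed molecules of the two sides at ωB97M-V/def2-TZVP//B3LYP-D3(BJ)/def2-SVP in the gas phase for the cyclopropyl member, -30.2 kcal/mol, and that for the 3-chlorophenyl member, -29.3 kcal/mol, are about the same.

Finally, the barrier in electronic energy above the separated molecules at B3LYP-D3(BJ)/def2-SVP in the gas phase for the cyclopropyl member, 1.9 kcal/mol, is lower than that for the 3-chlorophenyl member, 4.1 kcal/mol.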